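Which bonds have to be made and broken in `CC(=O)[C:11]1=[CH:1][CH2:10][CH2:8][CH:3]=[C:13]1C.[CH2:2]=[CH2:9]>>CC(=O)[c:11]1[cH:1][cH:10][cH:8][cH:3][c:13]1C.[CH3:2][CH3:9]`? H10-C2 and H8-C9 form; H10-C10 and C8-H8 break.

As drawn, from left to right, this step is a transfer of two hydrogens from a dihydroarene to an alkene, drawn as one step.

What are the two molecules? `CC(=O)[C:11]1=[CH:1][CH2:10][CH2:8][CH:3]=[C:13]1C` is a six-membered carbon ring, running C11, C1, C10, C8, C3, C13, with C11-C1 and C3-C13 drawn double. C10 and C8 are neighbouring ring carbons joined by a single bond, and each bears two hydrogens: H10 is one of the pair on C10, H8 one of the pair on C8. `[CH2:2]=[CH2:9]` is ethene, with C2 and C9 as its two methylene ends.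

What sits around the reacting atoms? C1 flanks C10 and C3 flanks C8, and each of these two bears one hydrogen. An acetyl group stands on C11 and a methyl group on C13, two ring atoms bonded to each other.

What is new in the products? The ring of `CC(=O)[c:11]1[cH:1][cH:10][cH:8][cH:3][c:13]1C` is a benzene ring, in which C10 and C8 now bear one hydrogen each. `[CH3:2][CH3:9]` is ethane: C2-C9 drops to a single bond, with the former H10 now on C2 and the former H8 on C9.

In this class two molecules meet at the saddle point; level, geometries and harmonic frequencies: B3LYP-D3(BJ)/def2-SVP, gas phase; both barriers count from the separated molecules.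

A barrier with zero-point energy is the electronic barrier plus the change in the energy that vibrations retain at absolute zero.

This step has an electronic barrier of 22.9 kcal/mol; with zero-point energy it stands at 20.7 kcal/mol: a correction of -2.2 kcal/mol.

Among 50 steps of this class the correction runs from -3.6 kcal/mol to -2.4 kcal/mol in four cases of five, with -3.1 kcal/mol as its median; the step told here lies over that range.

With only the electronic barrier of a further step in hand: take off 3.1 kcal/mol, keep 0.7 kcal/mol as margin; at least four of five counted steps lay inside.

On this step the rule predicts 19.8 kcal/mol, the calculation finds 20.7 kcal/mol, 0.9 kcal/mol away, outside the margin. With the geometries unchanged, a better level, ωB97M-V/def2-TZVP, gives this step an electronic barrier of 34.5 kcal/mol.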